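What do you see when you put these two side by side? The first reaction is `C/[C:8](O)=[C:2](/N)[C:6](O)=[CH2:11].[H][H]>>C[CH:8](O)/[C:2](N)=[C:6](\O)[CH3:11]`, and the second reaction is `[C-:14]#[O+:5].C=C[C:9](=O)[N:12](N)O>>C=C[C:9](=O)[C:14](=[O:5])[N:12](N)O`. Read the labels slowly, and keep them apart: each label belongs to its own reaction.

Take the first reaction. The left side of the arrow holds a carbon chain: a methyl group on C8, then C2, C6 and C11. C8 also bears a hydroxyl group, C2 bears an amino group and C6 bears another hydroxyl group. C8 is double-bonded to C2, and C6 is double-bonded to C11, which is a methylene end. You are looking at a diene with three groups on its inner and outer carbons. Beside it stands the hydrogen molecule, Ha bonded to Hb.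

What changes? Ha-Hb breaks. C8-Ha forms at one end of the diene, and C11-Hb forms at the other end. C8-C2 drops to a single bond, C11-C6 drops to a single bond, and C2-C6 rises to a double bond. Count them up: two bonds form, one breaks and three change their order. In the calculation the reacting atoms at the saddle point form a ring of six atoms: C8, C2, C6, C11, Hb and Ha. On the right of the arrow, C8 carries a hydrogen beside its methyl and hydroxyl groups, and C11 has become a methyl group. The double bond now stands between C2 and C6, the carbons that bear the amino group and the hydroxyl group.

The level is ωB97M-V/def2-TZVP on geometries from B3LYP-D3(BJ)/def2-SVP in the gas phase throughout; each barrier is counted from the separated molecules. Temperature 298.15 K; zero-point and thermal terms from a frequency calculation at B3LYP-D3(BJ)/def2-SVP.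

For the first reaction, in kcal/mol: 56.0 in electronic energy, 58.1 with zero-point energy, 55.9 as an enthalpy, 66.2 as a free energy (harmonic, 1 atm), 63.8 as a free energy (low modes after Grimme, 1 M).

Turn now to the second reaction. Carbon monoxide comes in, drawn with a triple bond between C14 and O5, a negative charge on C14 and a positive charge on O5. Its partner carries a vinyl group on the carbonyl carbon C9, and C9 is bonded to N12. N12 bears an amino group and a hydroxyl group, so this nitrogen stands bonded to carbon, nitrogen and oxygen.

Follow the carbon of carbon monoxide. N12-C9 breaks. C9-C14 forms and N12-C14 forms. C14 then stands between C9 and N12. C14-O5, a triple bond on the left of the arrow, is a double bond on the right. Again two bonds form and one breaks, and one further bond changes its order. The vinyl group, the amino group and the hydroxyl group ride along as drawn. At the saddle point C9, N12 and C14 form a ring of three atoms, and C14-O5 lies outside it. The product has two carbonyl groups side by side, at C9 and C14, with the vinyl group on one and N12 on the other.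

For the second reaction, in kcal/mol: 57.1 in electronic energy, 57.4 with zero-point energy, 56.5 as an enthalpy, 67.6 as a free energy (harmonic, 1 atm), 66.0 as a free energy (low modes after Grimme, 1 M).

Moving the standard state from 1 atm to 1 M lowers both free-energy barriers by 1.9 kcal/mol at 298.15 K (RT ln 24.46): in each reaction two molecules become one saddle point. What is left of the last step once the standard state is set aside, -0.5 in the first reaction and +0.3 kcal/mol in the second, is the low modes' treatment after Grimme.

Lay the two drawings next to each other. Neither holds a ring in any molecule, and both products are open chains that keep their hydroxyl and amino groups. The carbon chain of the first reaction stays connected in the same sequence of atoms, and the atoms of the hydrogen molecule end on the two ends of the diene. In the second reaction a link between heavy atoms is cut, two new ones are made, and a carbon atom enters the chain. The bonds to hydrogen sit in different places as well. In the first reaction they sit on the methyl group, on the methylene end, on the hydroxyl and amino groups, and in the hydrogen molecule itself. In the second reaction they sit on the vinyl group and on the amino and hydroxyl groups.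

Looking across both arrows, you find that in the first reaction a hydrogen is among the atoms whose bonds form or break, in the second reaction none is; both start from two molecules and end as one; the two are paired because their electronic barriers lie within 5.0 kcal/mol, their heavy atoms within three, they share no molecule and are not of one class. The second reaction's barrier is the higher in both: by 1.1 kcal/mol in electronic energy and by 2.2 kcal/mol in free energy (low modes after Grimme, 1 M), a gap wider by 1.1 kcal/mol. Step by step, the first reaction's barrier less the second's changes by +1.8 with zero-point energy, by -1.3 on the way to enthalpy, by -0.8 on the way to free energy and by -0.8 kcal/mol in the last step; a plus raises the first reaction's barrier against the second's. Of the four steps zero-point energy moves the gap most; in 57 of every 100 pairs of this kind (a hydrogen at the changing bonds in one reaction alone; both from two molecules to one) chosen as this one is, computed alike, in which one step leads at all, the same step leads; the parts of zero-point energy and of the step to enthalpy have opposite signs. With zero-point energy the second reaction's barrier changes by +0.3 and the first reaction's by +2.1 kcal/mol: the lower step is the second reaction's.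

Ha-Hb, the bond that breaks, is the single bond of the hydrogen molecule, drawn beside the diene on the left of the arrow. Before anything changes the first reaction has ten bonds to hydrogen as drawn, the second six. Above 2,500 cm-1 the first reaction has ten modes in the two separate molecules and nine at the saddle point, the second six and six; in both the first count equals the number of bonds to hydrogen atoms; Ha-Hb, the one bond to hydrogen that breaks in the first reaction, stands beside one such mode that is missing at its saddle point; the second reaction has no bond to hydrogen that breaks and keeps every such mode. Of the two zero-point steps the modes above 2,500 cm-1 give -6.2 in the first reaction and -0.3 kcal/mol in the second, the lower in the first reaction; all other modes together give +8.3 in the first and +0.6 kcal/mol in the second. In the first reaction all other modes together give more than the modes above 2,500 cm-1 take. In this pair the two zero-point steps stand the other way round; in 67 of 100 pairs of this kind the zero-point step is the lower where a hydrogen is among the atoms whose bonds form or break; this share is counted over all pairs of the kind, and asks only which zero-point step is the lower.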